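In `CC[C:9](C)=[C:2]=O.C1C[CH:1]=[CH:6]1>>CC[C@:9]1(C)[C:2](=O)[C@@H:6]2CC[C@H:1]12`, the bonds to be made are C9-C1 and C2-C6. C9-C2 drops to a single bond, and C6-C1 drops to a single bond. The step drawn here, read from left to right, is a [2+2] cycloaddition of a ketene with an alkene to a cyclobutanone.

The left-hand partner, `CC[C:9](C)=[C:2]=O`, is the ketene. Its atom C2 carries the oxygen through a double bond, is doubly bonded to C9 on its other side, and bears no further group. C9 bears an ethyl group and a methyl group, so this end of the ketene holds two different alkyl groups and no hydrogen. The other partner, `[CH:1]1=[CH:6]CC1`, is the alkene, cyclobutene, a four-membered ring of carbon atoms. Its double bond joins C6 and C1. Each of these two atoms carries one hydrogen and one ring methylene group, and the two methylene groups are bonded to one another.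

Read across the arrow, C9 joins C1 and C2 joins C6. The ethyl and methyl groups stay on C9, the hydrogens stay on C1 and C6, and the two methylene groups stay where they are in the alkene's ring. C2 goes from two neighbours to three, while C9, C6 and C1 each go from three neighbours to four. The carbon-oxygen double bond at C2 is drawn on both sides of the arrow.

The product, `CC[C@:9]1(C)[C:2](=O)[C@@H:6]2CC[C@@H:1]21`, is the cyclobutanone, and it holds two four-membered rings that share one bond. The ketone's ring runs through C9, C2, C6 and C1. The other ring is the one that the alkene brought along, and C6-C1 is the bond common to both. In the product C9 is a quaternary carbon, bonded to the ethyl group, the methyl group, C2 and C1. C6 bears a hydrogen and is bonded to C2, C1 and a methylene group; C1 bears a hydrogen and is bonded to C9, C6 and the other methylene group. As drawn, the product has stereocentres at C9, C6 and C1, and the drawing fixes their configuration.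

How far a bond has come means the share that it has made of its change in Wiberg bond order between the path's two ends; energies are electronic, at B3LYP-D3(BJ)/def2-SVP, in the gas phase, counted from the complex of the two partners. This step's barrier is 19.3 kcal/mol and its reaction energy -28.8 kcal/mol. At the saddle point C9-C1 measures 2.74 Å (bond order 0.19) and C2-C6 measures 1.79 Å (bond order 0.55). There the two forming bonds have come 39% of their way on the mean; in its class, 53 steps computed alike, the median is 41% and eight of ten lie between 26% and 49%: this step lies inside that span. Up to a reaction energy of -28.4 kcal/mol, their median, these steps make up the more downhill half, with saddle points at a median of 30%; the other half at 47%: in this class the bonds have come less far at the saddle points of the more downhill steps; this step is of the more downhill half. Three classes, computed alike and ordered by their median reaction energies, each with that median and, behind it, the median of how far the bonds have come at its saddle points: a diimide reduction of an alkyne, 67 steps: -89.5 kcal/mol, 15%; this step's class, 53 steps: -28.4 kcal/mol, 41%; a [1,5]-sigmatropic shift of a silyl group around a cyclopentadiene ring, 152 steps: +1.4 kcal/mol, 51%. Of every 100 steps of this step's class 0 have the bond in C9-C1's place further along at the saddle point, 100 the one in C2-C6's place, and in 0 the two are level or no call can be made; in this step C2-C6 is the further along. A next step of this step's class has 15 points to allow for around the class's median: eight of ten or more of its steps keep within that; less far the more downhill that next step is.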